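The forecaster had only the drawn structures, the list of bonds that change, the method and the medium in front of it. It had no geometry, no energy and no bond order. The starting material is `C=C(N)C(=O)NN`, with labels `N[C:1]([C:8](=[O:3])[NH:6]N)=[CH2:5]`, and the product is `NNCC(N)=C=O`.

Read off the drawings, the step is a shift of a nitrogen along a chain of three carbons. N6, which carries the terminal amino group, is attached to the carbonyl carbon C8 at the start and to the methylene carbon C5 at the end. N6-C5 forms and N6-C8 breaks. C1-C5 drops to a single bond. C8-C1 rises to a double bond. No bond to hydrogen takes part. At the transition state N6, C8, C1 and C5 make a ring of four atoms.

The forecaster reasoned that a nitrogen bridging the two carbon ends in so small a ring would cost a good deal of energy. It thought that a migration of this kind on one side of the three-carbon unit should be unfavourable in orbital terms as well. The amino group on C1 was expected to steady the carbon framework somewhat during the migration. The amino group on N6 was expected to make the migrating nitrogen a slightly better nucleophile toward the methylene end. The forecaster judged that these helps would leave the cost of the shift standing, and it guessed its barrier on that footing. The forecaster argued that trading the conjugated hydrazide for an aminoketene should cost energy. From this it inferred that the transition state would lie toward the product side. The new bond to the methylene carbon was therefore expected to be the shorter of the two, and both were expected to be stretched as bonds in the making are.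

Now the geometry that the calculation finds at the saddle point. It shows N6-C5 at 1.88 Å and N6-C8 at 1.53 Å at the transition state. For reference, the calculation gives N6-C8 at 1.36 Å at the reactant end of the path, and it gives N6-C5 at 1.45 Å at the product end of the path. On comparing the two contacts of the nitrogen, N6-C8 at the transition state, 1.53 Å, is shorter than N6-C5, 1.88 Å. The guess that the new bond would be the shorter of the two does not hold.

How far has each bond come? A word on the measure: bond orders are Wiberg bond orders in the IAO basis and charges are IAO charges, at B3LYP-D3(BJ)/def2-SVP. The calculation gives N6-C5 with a bond order of 0.59 at the transition state and N6-C8 with a bond order of 0.84. In terms of progress, N6-C5 has made 57% of its change in bond order, while N6-C8 has made 31% of its change in bond order. As for the pair, on average the two forming and breaking bonds stand at 44% of their change in bond order. The vibration that carries the molecule over the top has a single imaginary frequency of 613i cm-1, and in it N6-C5 makes up 96% of the stretching of the two forming and breaking bonds in the imaginary mode.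

Then the energy, with the convention stated once: unless something else is named, an energy here is an electronic energy at ωB97M-V/def2-TZVP on geometries from B3LYP-D3(BJ)/def2-SVP in the gas phase, and a barrier is counted from the minimum at the reactant end of the path. The calculation gives a barrier of 67.0 kcal/mol in electronic energy above the minimum at the reactant end of the path at ωB97M-V/def2-TZVP//B3LYP-D3(BJ)/def2-SVP in the gas phase. For the step as a whole it gives a reaction energy of 36.0 kcal/mol in electronic energy between the minima at the two ends of the path at ωB97M-V/def2-TZVP//B3LYP-D3(BJ)/def2-SVP in the gas phase.

That leaves the guesses, one at a time. On the height of the climb, the blind forecast of 50.0 kcal/mol for the barrier in electronic energy above the minimum at the reactant end of the path at ωB97M-V/def2-TZVP//B3LYP-D3(BJ)/def2-SVP in the gas phase came out 17.0 kcal/mol too low. On the new bond, the blind forecast of 1.90 Å for N6-C5 at the transition state came out 0.02 Å too long, which counts as a hit. On the old bond, the forecast of 2.02 Å for N6-C8 came out 0.49 Å too long. On where the saddle point lies along the path, the blind forecast that the transition state would be late does not hold: this is a central transition state.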